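Notes on this one, groups first. In `C[C@@H:2]1[CH:1]=[C:6](c2cccc(F)c2)[CH2:9][N:5]=[N:7]1` C2 carries a methyl group and one hydrogen and is the stereocentre as drawn; it is bonded to N7 on one side and to C1 on the other. C1 carries one hydrogen and nothing else. C6 carries the aryl group, a phenyl ring with fluorine meta to the point of attachment. C9 is a plain methylene, bonded to C6 and N5. N5 and N7 carry no substituents at all: they are joined by a double bond, and each has a single bond to a carbon, N5 to C9 and N7 to C2. Going round, the ring is C2, C1, C6, C9, N5, N7, six atoms, with two double bonds in it, C1-C6 and N5-N7. The methyl and aryl groups stand on different carbons, with C1 between them.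

The whole step as drawn: `C[C@@H:2]1[CH:1]=[C:6](c2cccc(F)c2)[CH2:9][N:5]=[N:7]1>>C/[CH:2]=[CH:1]/[C:6](c1cccc(F)c1)=[CH2:9].[N:5]#[N:7]`.

As drawn, from left to right, this step is a retro-Diels-Alder loss of dinitrogen from a 3,6-dihydropyridazine to a diene.

Now bond by bond. Two bonds break, C2-N7 and C9-N5: these are the two single bonds that tie the nitrogen pair to the carbons. N5-N7 rises to a triple bond. C2-C1 rises to a double bond, C6-C9 rises to a double bond, and C1-C6 drops to a single bond. Every bond to the methyl group and the aryl group stays as drawn. What leaves is `[N:5]#[N:7]`, with nothing on N5 or N7 but each other. What remains is the open chain `[CH2:9]=[C:6](/[CH:1]=[CH:2]/C)c1cccc(F)c1`, where C2 is no longer a stereocentre, C9 is a terminal methylene, and the methyl group stands trans to C6 across C2-C1 as drawn.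

Counted from the reactant at its lowest located minimum; in this class one molecule passes through the saddle point; all at B3LYP-D3(BJ)/def2-SVP in the gas phase, the geometries and harmonic frequencies too. Added here is the change in zero-point energy, the energy that a molecule's vibrations keep even at absolute zero. In electronic energy 9.0 kcal/mol, with zero-point energy 7.2 kcal/mol: this reaction's correction comes to -1.8 kcal/mol. 337 reactions counted for the class: a median correction of -1.8 kcal/mol, four in five between -2.0 kcal/mol and -1.6 kcal/mol. A margin of 0.2 kcal/mol around the electronic barrier less 1.8 kcal/mol took in at least four in five of these reactions: keep it for a further reaction. Here: 9.0 kcal/mol less 1.8 kcal/mol leaves 7.2 kcal/mol, against 7.2 kcal/mol computed: 0.0 kcal/mol apart, inside the margin.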